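`[H]/[N:6]=[N:2]\[C:7](N)=[CH:5]\N`

Let us start with the bonds. C5-N6 forms, and that is the one new bond of the step. Along with it, as drawn, C7-C5 drops to a single bond, C7-N2 rises to a double bond, and N2-N6 drops to a single bond. We write the open chain as `[H]/[N:6]=[N:2]\[C:7](N)=[CH:5]\N` and the closed product as `N[CH:5]1[NH:6][N:2]=[C:7]1N`.

Now we read the chain. N6 carries a hydrogen and is doubly bonded to N2. N2 is singly bonded to C7, which bears an amino group. C7 is doubly bonded to C5, which bears a hydrogen and a second amino group. The two ends of this chain of four atoms are N6 and C5, so joining them closes a ring of four. At the saddle point the reacting atoms N6, N2, C7 and C5 form a ring of four atoms. In the product both amino groups are still in place, and N6 still holds its hydrogen.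

What do we want to know? How high is the climb from the open chain to that saddle point? And how much does the answer move when we keep the structures and change only the level? Before any energy goes on the board we fix our convention: unless something else is named, an energy here is an electronic energy at B3LYP-D3(BJ)/def2-SVP in the gas phase, and a barrier is counted from the minimum at the reactant end of the path.

For the climb itself, the calculation gives a 29.3 kcal/mol barrier in electronic energy above the minimum at the reactant end of the path at B3LYP-D3(BJ)/def2-SVP in the gas phase. Across the whole step it gives a 3.3 kcal/mol reaction energy in electronic energy between the minima at the two ends of the path at B3LYP-D3(BJ)/def2-SVP in the gas phase.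

Now we move on to the next level on our board. The calculation then gives a 29.3 kcal/mol barrier in electronic energy above the minimum at the reactant end of the path at B3LYP/def2-SVP//B3LYP-D3(BJ)/def2-SVP in the gas phase. Setting these two climbs side by side, at B3LYP-D3(BJ)/def2-SVP, in electronic energy, the D3(BJ) dispersion term moves the barrier, counted from the minimum at the reactant end of the path, by 0.1 kcal/mol, which counts as about the same. For the two ends of the path we now find a 2.9 kcal/mol reaction energy in electronic energy between the minima at the two ends of the path at B3LYP/def2-SVP//B3LYP-D3(BJ)/def2-SVP in the gas phase.

Then we change level once again, and the calculation gives a 30.8 kcal/mol barrier in electronic energy above the minimum at the reactant end of the path at M06-2X/def2-TZVP//B3LYP-D3(BJ)/def2-SVP in the gas phase. For the ends of the path it gives a -0.8 kcal/mol reaction energy in electronic energy between the minima at the two ends of the path at M06-2X/def2-TZVP//B3LYP-D3(BJ)/def2-SVP in the gas phase. What remains is the shift in the climb, and here set against B3LYP-D3(BJ)/def2-SVP, M06-2X/def2-TZVP//B3LYP-D3(BJ)/def2-SVP raises the barrier, counted from the minimum at the reactant end of the path, by 1.5 kcal/mol, both in electronic energy in the gas phase.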